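The starting aldehyde `CC[CH:3]([CH:8]=[O:5])[CH2:1][CH3:6]` carries three groups on C3: the formyl group made of C8 and O5, an ethyl group that stays as it is, and a second ethyl group made of C1 and C6. H6 sits on C6, the methyl end of that second ethyl group.

Which bonds must change to reach `CC/[CH:3]=[CH:8]/[OH:5]` and `[CH2:6]=[CH2:1]`? O5-H6 forms, C6-H6 breaks and C3-C1 breaks. In the drawn structures C1-C6 rises to a double bond, C3-C8 rises to a double bond, and C8-O5 drops to a single bond. The hydrogen thus passes from the methyl carbon to the carbonyl oxygen while ethene leaves and an enol remains.

What shape does the saddle point take? The reacting atoms O5, H6, C6, C1, C3 and C8 form a ring of six atoms there. The saddle point and the minima on both sides of it were optimised at B3LYP-D3(BJ)/def2-SVP in the gas phase; the other levels are single points on those geometries.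

How high is the climb at the geometry's own level? A convention comes in here: unless something else is named, an energy here is an electronic energy at B3LYP-D3(BJ)/def2-SVP in the gas phase, and a barrier is counted from the minimum at the reactant end of the path. The calculation gives a 55.2 kcal/mol barrier in electronic energy above the minimum at the reactant end of the path at B3LYP-D3(BJ)/def2-SVP in the gas phase. Between the two ends it gives a 33.9 kcal/mol reaction energy in electronic energy between the minima at the two ends of the path at B3LYP-D3(BJ)/def2-SVP in the gas phase.

How does the number move at the next level? The calculation gives a 58.6 kcal/mol barrier in electronic energy above the minimum at the reactant end of the path at M06-2X/def2-TZVP//B3LYP-D3(BJ)/def2-SVP in the gas phase. Against the geometry's own level, going from B3LYP-D3(BJ)/def2-SVP to M06-2X/def2-TZVP//B3LYP-D3(BJ)/def2-SVP, in electronic energy in the gas phase, raises the barrier, counted from the minimum at the reactant end of the path, by 3.4 kcal/mol. For the ends of the path the calculation gives a 31.7 kcal/mol reaction energy in electronic energy between the minima at the two ends of the path at M06-2X/def2-TZVP//B3LYP-D3(BJ)/def2-SVP in the gas phase.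

And at the remaining level? Here the calculation gives a 60.9 kcal/mol barrier in electronic energy above the minimum at the reactant end of the path at ωB97M-V/def2-TZVP//B3LYP-D3(BJ)/def2-SVP in the gas phase. For the ends of the path it gives a 33.5 kcal/mol reaction energy in electronic energy between the minima at the two ends of the path at ωB97M-V/def2-TZVP//B3LYP-D3(BJ)/def2-SVP in the gas phase. As for the shift, going from B3LYP-D3(BJ)/def2-SVP to ωB97M-V/def2-TZVP//B3LYP-D3(BJ)/def2-SVP, in electronic energy in the gas phase, raises the barrier, counted from the minimum at the reactant end of the path, by 5.8 kcal/mol.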